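Which bonds have to be made and broken to get from one side to the other of `O[N:8]=[CH2:1].CN(C)[NH:4][CH3:5]>>CN(C)[NH:4][CH2:1][N:8](O)[CH3:5]`, and what barrier does the calculation give for that step?

Two bonds have to be made, C1-N4 and C5-N8, one has to be broken, C5-N4, and C1-N8 drops to a single bond in the same step. By its class are meant the steps of two public data sets, computed anew, that share its pattern of bonds formed, broken and changed in order between the same elements.

Look at each molecule in turn. One is formaldoxime, `O[N:8]=[CH2:1]`, the oxime of formaldehyde. Its carbon, C1, is a methylene end with two hydrogens, joined by a double bond to N8, and N8 carries a hydroxyl group. The other is trimethylhydrazine, `CN(C)[NH:4][CH3:5]`. Its N4 carries one hydrogen and the methyl carbon C5, and it is joined by a single bond to another nitrogen that bears two methyl groups. Both molecules are neutral as drawn, and neither contains a ring.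

Now read the change at each atom. N4 gives up C5 and takes C1 in its place: C5-N4 breaks and C1-N4 forms. N8 is the atom that receives the methyl group: C5-N8 forms. At the saddle point, C1, N4, C5 and N8 form a ring of four atoms. Nothing else is touched as drawn: the oxygen of the hydroxyl group and the nitrogen with its two methyl groups stay on the atoms that held them.

The product, `CN(C)[NH:4][CH2:1][N:8](O)[CH3:5]`, is an open chain in which C1 is a methylene link between N4 and N8, and N8 now bears C5 beside its hydroxyl group.

Electronic energies in the gas phase, barriers from the separated molecules; both levels on geometries from B3LYP-D3(BJ)/def2-SVP. The barrier of this step: 72.7 kcal/mol at B3LYP/def2-SVP; 66.9 kcal/mol at B3LYP-D3(BJ)/def2-SVP; the move, -5.8 kcal/mol. Eight of ten of the 106 steps of its class computed alike show a move between -8.1 kcal/mol and -5.1 kcal/mol, with a median of -6.7 kcal/mol: this step lies inside that span. In eight of ten or more of these steps the class's median, added to the barrier at B3LYP/def2-SVP, gave the barrier at B3LYP-D3(BJ)/def2-SVP to within 1.6 kcal/mol: on a next step of the class computed alike allow for that much. On this step itself 72.7 kcal/mol with the median added gives 66.0 kcal/mol, 0.9 kcal/mol from the 66.9 kcal/mol at B3LYP-D3(BJ)/def2-SVP: within that allowance; without the median added the miss is 5.8 kcal/mol; this step is one of the 106 steps counted.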